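A sulfonyl group in a five-membered ring, a methylene on each side of it, and a cyclobutyl group on the ring alkene: that's what sits at and next to the reacting atoms in `O=[S:7]1(=O)[CH2:3][CH:1]=[C:2](C2CCC2)[CH2:6]1>>O=[S:7]=O.C1CC([C:2]([CH:1]=[CH2:3])=[CH2:6])C1`. As drawn, from left to right, this step is a cheletropic loss of sulfur dioxide from a 3-sulfolene to a diene. Start with the reactant. S7 carries its two oxygens and is bonded to C3 and C6, both methylene carbons with two hydrogens each. C3 is joined to C1, which bears one hydrogen. C6 is joined to C2, which bears the cyclobutyl group and no hydrogen. C1 and C2 share the ring's double bond. Now the changes. Two bonds break, C3-S7 and C6-S7, and S7 leaves with its two oxygens as sulfur dioxide. C1-C2 drops to a single bond. C3-C1 rises to a double bond, and C2-C6 rises to a double bond. The other product is an open-chain diene: C3 and C6 are its two methylene ends, C1 and C2 its inner carbons. The barriers told here are electronic energies, all at B3LYP-D3(BJ)/def2-SVP; the geometries are those optimised in the gas phase, and a solvent model enters by single-point energies on them; a barrier is counted from the reactant at its lowest located minimum. For this step the calculation gives a barrier of 20.1 kcal/mol in the gas phase and of 21.1 kcal/mol in a conductor-like polarizable continuum model of toluene; that makes a shift of +1.0 kcal/mol. Across the 494 steps counted in this class, eight of ten shifts lie from +0.1 kcal/mol to +1.2 kcal/mol, around a median of +0.7 kcal/mol; this step is one of the counted; it lies within that span. If a further step of this class is in question, the class's rule gives that step's barrier in the conductor-like model of toluene as the one in the gas phase plus 0.7 kcal/mol, plus or minus 0.6 kcal/mol, the span's greatest distance from the median; the margin speaks of the shift alone and leaves open whether the continuum model is right; the margin of this class is larger than half of its median shift (0.6 kcal/mol against 0.7 kcal/mol): in eight of ten counted steps the barrier shifts the same way, by +0.1 kcal/mol at one end and +1.2 kcal/mol at the other. Carried out on this step, the rule gives 20.1 kcal/mol plus 0.7 kcal/mol, that is 20.8 kcal/mol; the barrier computed in the conductor-like model of toluene is 21.1 kcal/mol; the two lie 0.3 kcal/mol apart, inside the margin; had nothing been added, 1.0 kcal/mol would lie between the two. B3LYP-D3(BJ)/def2-SVP puts this step's gas-phase barrier too low: on the same geometries ωB97M-V/def2-TZVP gives 35.8 kcal/mol.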